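A: What could the forecaster see? Only the drawn structures, `O=CN1CC(O)C1` and `O[C@H]1CN=COC1`, the list of bonds that change, and the question. It saw no length, no bond order and no energy.

B: And what do the drawings themselves say?

A: Here is the labelled step: `OC1C[N:5]([CH:6]=[O:4])[CH2:1]1>>O[C@H]1C[N:5]=[CH:6][O:4][CH2:1]1`. In the reactant N5 sits in a small ring and carries the formyl group. In the product N5 and O4 belong to one enlarged ring. C1-O4 forms and N5-C1 breaks. The reacting atoms C1, O4, C6 and N5 make a ring of four atoms at the transition state.

B: How did the reasoning toward a barrier go?

A: The forecaster weighed two things against each other. It reasoned that opening the small ring should push the step forward and ease the demand on the transition state. Against that, the forecaster argued that a four-centre transfer of carbon from nitrogen to oxygen would be costly. It thought that C1 would have to be partly bonded to two heteroatoms at once, with poor overlap toward O4. The forecaster concluded that the barrier should be high but tempered by the ring opening.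

B: And the geometry?

A: Both changing bonds were expected to be long and alike, with the breaking one expected to be a little longer. The forecaster pictured bond making and bond breaking as almost evenly balanced, so it guessed a central transition state.

B: Then say whose numbers we are about to quote.

The saddle point and the energies at ωB97X-D3/def2-TZVP are those of the data set of Grambow, Pattanaik and Green: electronic energies in the gas phase, each side as the set optimised it. The set checked that the motion of the imaginary mode fits the bonds that change and reports no path followed down from the saddle point. Bond orders (Wiberg, IAO basis) and IAO charges are ours, at B3LYP-D3(BJ)/def2-SVP on the set's geometries, as is any energy named at that level.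

B: What does the saddle point look like?

A: The calculation gives lengths of 2.08 Å for C1-O4 and 2.14 Å for N5-C1 at the transition state. For scale, it gives N5-C1 measuring 1.45 Å in the reactant and C1-O4 measuring 1.42 Å in the product.

B: How far have the two bonds changed there?

A: On the bond orders: C1-O4 has made 36% of its change in bond order at the transition state, and N5-C1 has made 55% of its change in bond order. On their mean: the two forming and breaking bonds have made 46% of their change in bond order on average.

B: And the amide unit that bridges them?

A: The calculation gives an N5-C6 bond order of 1.45 and a C6-O4 bond order of 1.51. The vibrational analysis shows a single imaginary frequency of 726i cm-1.

B: Now the energies. How high is the climb?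

A: The calculation gives a 76.2 kcal/mol barrier above the reactant. Between the two sides it gives a reaction energy of -3.0 kcal/mol. For the way back it gives a reverse barrier of 79.2 kcal/mol above the product.

B: Then item by item. The forming bond?

A: On C1-O4: the blind forecast of 1.98 Å for C1-O4 at the transition state was 0.10 Å too short, which counts as a hit.

B: The breaking bond?

A: On N5-C1: the forecast of 2.05 Å for N5-C1 was 0.09 Å too short, which counts as a hit.

B: The position of the transition state?

A: On that point: the blind forecast that the transition state would be central holds: the transition state is central.

B: And the barrier?

A: On the barrier: the blind forecast of 46.0 kcal/mol for the barrier was 30.2 kcal/mol too low.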